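`C[C@H]1N[C@H]1[C@H:3]1C[NH:4]1`

Question: how does H3 travel from C3 to N4 in `C[C@H]1N[C@H]1[C@H:3]1C[NH:4]1`, how high is the barrier, and where on the path does the transition state lie?

The reactant holds two three-membered rings, each made of two carbons and one nitrogen, joined by a single bond between ring carbons. One ring carries a methyl group. The other ring contains the reacting atoms: C3, which bears H3 and the bond to the methyl-bearing ring, and its direct ring neighbour N4, which already carries one hydrogen. The third member of that ring is a methylene group. In the labelled reaction `C[C@H]1N[C@H]1[C@H:3]1C[NH:4]1>>C[C@H]1N[C@H]1[C-:3]1C[NH2+:4]1` two bonds change. C3-H3 breaks. N4-H3 forms. The product `C[C@H]1N[C@H]1[C-:3]1C[NH2+:4]1` is drawn with a negative formal charge on C3 and a positive one on N4. C3 and N4 are bonded to each other, so the reacting atoms C3, N4 and H3 form a ring of three at the transition state.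

What would one expect from the structures alone? The forecaster reasoned that a hydrogen passing over a bond between two directly joined atoms would adopt the poorest geometry open to a proton transfer. It reasoned that the neighbouring saturated ring would offer the carbanion at C3 no support, and that the separated charges would go unscreened with no solvent present. The forecaster concluded that the product should lie high above the reactant, and that the barrier should lie above that again. The forecaster inferred that the transition state should therefore come late. It reasoned that H3 would have to lift out of its bond to carbon before the nitrogen lone pair could engage it at such an angle, so that the break at carbon should precede the making of the bond at nitrogen. The forecaster pictured a single saddle, and it expected no intermediate and no shoulder.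

Two conventions are needed for following the path. For the energies, barriers are counted from the minimum at the reactant end of the path; unless something else is named they are given in electronic energy, in the gas phase, at B3LYP-D3(BJ)/def2-SVP. For the bonds, by bond order is meant the Wiberg bond order in the IAO basis, by charge the IAO charge.

Start near the reactant end and look at where H3 stands between its two partners: the calculation gives that at 7% of the stretch of the path in which the bonds change the electronic energy at B3LYP-D3(BJ)/def2-SVP in the gas phase is 46.5 kcal/mol above the minimum at the reactant end of the path, with N4-H3 at 1.61 Å (bond order 0.07), C3-H3 at 1.12 Å (0.85).

Next to look at is the top of the path. There the calculation gives a barrier of 68.2 kcal/mol in electronic energy above the minimum at the reactant end of the path at B3LYP-D3(BJ)/def2-SVP in the gas phase. A second functional on the same geometries gives a barrier of 68.0 kcal/mol in electronic energy above the minimum at the reactant end of the path at ωB97M-V/def2-TZVP//B3LYP-D3(BJ)/def2-SVP in the gas phase. On the height, the blind forecast of 60.0 kcal/mol for the barrier in electronic energy above the minimum at the reactant end of the path at B3LYP-D3(BJ)/def2-SVP in the gas phase came out 8.2 kcal/mol too low. As to the place of the saddle, the blind forecast that the transition state would be late does not hold: judged by how far the bond changes have come, the transition state is central.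

Now move to the product end and look again at the two distances from H3 and at the energy: the calculation gives that at 93% of the stretch of the path in which the bonds change the electronic energy at B3LYP-D3(BJ)/def2-SVP in the gas phase is 62.8 kcal/mol above the minimum at the reactant end of the path, with N4-H3 at 1.04 Å (bond order 0.82), C3-H3 at 1.84 Å (0.07).

Two questions remain, the sequence of the two bond changes and the number of stages. On the sequence, the blind forecast that C3-H3 would change before N4-H3 along the path stays open: the calculation does not settle it. On the stages, the forecast that the path would run in one stage holds: along the path the bonds change in one stage.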